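`C[C:5](=[O:9])[CH:3]=[C:6]=[O:4].N#C[C:10]#[C:7]C#N`

Start with what hangs on the reacting atoms. In the first molecule, C6 is the ketene carbon: it carries O4 and is joined to C3. C3 bears one hydrogen and links on to C5, which holds the methyl group and the carbonyl oxygen O9. That gives a chain of four atoms with O9 at one end and C6 at the other. The second molecule is an alkyne: C10 and C7 share the triple bond, and each carries one cyano group.

Here is the reaction as drawn: `C[C:5](=[O:9])[CH:3]=[C:6]=[O:4].N#C[C:10]#[C:7]C#N>>C[c:5]1[o:9][c:10](C#N)[c:7](C#N)[c:6](=[O:4])[cH:3]1`

O9-C10 forms at one end of the chain, and C6-C7 forms at the other. In the drawing, O9-C5 and C3-C6 drop to single bonds, C5-C3 rises to a double bond, and C10-C7 drops to a double bond. The product `Cc1cc(=O)c(C#N)c(C#N)o1` has a six-membered ring with one oxygen in it.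

The step drawn here, read from left to right, is a [4+2] cycloaddition of an alpha-oxoketene with an alkyne to a 4H-pyran-4-one.

Anyone planning this step will ask three things. How high is the climb to the saddle point? From which starting point is that height counted? And how far does the figure move when the same structures are put through other methods?

Barriers are counted from the separated molecules; unless something else is named they are given in electronic energy, in the gas phase, at ωB97M-V/def2-TZVP//B3LYP-D3(BJ)/def2-SVP. The calculation places this saddle point at a barrier in electronic energy above the separated molecules at ωB97M-V/def2-TZVP//B3LYP-D3(BJ)/def2-SVP in the gas phase that comes to 22.4 kcal/mol.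

The two molecules also form a complex at the reactant end of the path, and that minimum is a starting point of its own. Taken from that complex, the same saddle point carries a barrier in electronic energy above the complex of the two partners at ωB97M-V/def2-TZVP//B3LYP-D3(BJ)/def2-SVP in the gas phase that comes to 26.6 kcal/mol. How far apart do the two zeros lie? Counted from the complex of the two partners the barrier in electronic energy at B3LYP-D3(BJ)/def2-SVP in the gas phase is 5.6 kcal/mol higher than counted from the separated molecules. One caution: in a basis of this size each partner borrows the other's basis functions once the two are close, which lowers the complex and the transition state by a few kcal/mol against the separated molecules (basis-set superposition).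

Now the method changes while the structures stay put. With the saddle point and the minima on both sides kept as optimised at B3LYP-D3(BJ)/def2-SVP, the barrier in electronic energy above the separated molecules in the gas phase comes to 16.9 kcal/mol at B3LYP-D3(BJ)/def2-SVP, 19.9 kcal/mol at B3LYP-D3(BJ)/def2-TZVP, 15.8 kcal/mol at PBE0-D3(BJ)/def2-SVP, 24.3 kcal/mol at ωB97X-D/def2-TZVP and 22.4 kcal/mol at ωB97M-V/def2-TZVP.

Take one swap at a time. In the first swap, going from B3LYP-D3(BJ)/def2-SVP to B3LYP-D3(BJ)/def2-TZVP//B3LYP-D3(BJ)/def2-SVP, in electronic energy in the gas phase, raises the barrier, counted from the separated molecules, by 3.0 kcal/mol. In the second, going from B3LYP-D3(BJ)/def2-SVP to PBE0-D3(BJ)/def2-SVP//B3LYP-D3(BJ)/def2-SVP, in electronic energy in the gas phase, lowers the barrier, counted from the separated molecules, by 1.1 kcal/mol. In the third, going from B3LYP-D3(BJ)/def2-SVP to ωB97X-D/def2-TZVP//B3LYP-D3(BJ)/def2-SVP, in electronic energy in the gas phase, raises the barrier, counted from the separated molecules, by 7.4 kcal/mol.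

Where does the step lead? The path shows a -49.4 kcal/mol reaction energy in electronic energy between the minima at the two ends of the path at B3LYP-D3(BJ)/def2-SVP in the gas phase. The step ends with a -49.8 kcal/mol reaction energy in electronic energy between the minima at the two ends of the path at ωB97M-V/def2-TZVP//B3LYP-D3(BJ)/def2-SVP in the gas phase.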